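`[CH3:6][OH:3].FC(F)(F)[C:4](C1OCCO1)=[O:8]>>[CH2:6]=[O:3].FC(F)(F)[C@H:4](C1OCCO1)[OH:8]`

`[CH3:6][OH:3].FC(F)(F)[C:4](c1ccccc1Cl)=[O:8]>>[CH2:6]=[O:3].FC(F)(F)[C@H:4](c1ccccc1Cl)[OH:8]`

One class holds both reactions shown: taken from left to right as drawn, either one is an uncatalysed transfer of two hydrogens from an alcohol to a carbonyl group.

Both reactions start from the same alcohol and end in the same aldehyde, and each has a trifluoromethyl group on the carbon that is reduced. On the left-hand side of the 1,3-dioxolan-2-yl member and of the 2-chlorophenyl member alike stands methanol, with H6 on its carbon C6 and H3 on its oxygen O3. Beside it stands a trifluoromethyl ketone, whose carbonyl carbon C4 is double-bonded to O8. On the right-hand side, C6 and O3 make up formaldehyde, while C4 and O8 now belong to a secondary alcohol, drawn with one configuration at C4.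

The right-hand side has two bonds that the left-hand side lacks: H6-C4 and H3-O8. Two bonds are gone: H6-C6 and O3-H3. C6-O3 rises to a double bond, and C4-O8 drops to a single bond.

The one group that differs between the two members is the substituent on C4 beside the trifluoromethyl group. In the 1,3-dioxolan-2-yl member it is a saturated five-membered ring with two oxygens, joined through the ring carbon between them. In the 2-chlorophenyl member it is a benzene ring, with chlorine on the ring carbon next to the point of attachment. On each side of both reactions this group stands directly on C4, an atom whose bonds change.

Only the medium changes; the reaction energies stay electronic and at B3LYP-D3(BJ)/def2-SVP; both reaction energies are defined alike: the difference between the separate, relaxed molecules of the two sides, with the left-hand side subtracted; structures are not part of the comparison: reactants and products are the gas-phase ones in both media; lower means further towards the negative; at 1.0 kcal/mol or less apart, two reaction energies are too close to call.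

The 1,3-dioxolan-2-yl member has a reaction energy of -7.0 kcal/mol in the gas phase, the 2-chlorophenyl member one of -3.6 kcal/mol: a difference of 3.4 kcal/mol, and the 1,3-dioxolan-2-yl member lies lower.

In a conductor-like polarizable continuum model of toluene, -7.5 kcal/mol is computed as the reaction energy of the 1,3-dioxolan-2-yl member, -3.7 kcal/mol as that of the 2-chlorophenyl member: a difference of 3.8 kcal/mol, and the 1,3-dioxolan-2-yl member lies lower.

On paper, the 2-chlorophenyl member's reaction forwards and the 1,3-dioxolan-2-yl member's backwards add up to an exchange, whose energy is the 2-chlorophenyl member's reaction energy less the 1,3-dioxolan-2-yl member's.

Putting the conductor-like model of toluene in place of the gas phase shifts the 1,3-dioxolan-2-yl member's reaction energy by -0.5 kcal/mol and the 2-chlorophenyl member's by -0.1 kcal/mol; the difference was +3.4 kcal/mol and becomes +3.8 kcal/mol: a change of 0.4 kcal/mol.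

For this class the count runs over 242 pairs, which draw on 215 reactions: a pair's difference changes by a median of 0.3 kcal/mol, against 0.5 kcal/mol for a reaction energy alone, both as sizes; in eight pairs out of ten the change is 0.6 kcal/mol or less; 153 pairs can be ranked in the gas phase, and in the conductor-like model of toluene the ranking is unchanged in 146, reversed in none and lost, as too close, in 7; this pair is part of that count.

In the case of one more pair from this class, the difference in the conductor-like model of toluene can be put equal to the one in the gas phase, a rule that is off by 0.6 kcal/mol or less eight times out of ten; of the 153 ranked pairs the ranking survives in 146; for a single reaction energy the median shift is 0.5 kcal/mol, above the difference's 0.3 kcal/mol yet under two times that; the accuracy of the continuum model is not what these counts test.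

This pair's own difference changes by 0.4 kcal/mol between the two settings, within the rule's 0.6 kcal/mol; and the 1,3-dioxolan-2-yl member keeps the lower reaction energy from the gas phase to the conductor-like model of toluene.

How often such an estimate holds was counted on some computed cases of the class; for further cases it may hold less often.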